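`C1CO[B:8]([CH2:1][C:6]#[CH:9])O1.c1csc([CH:4]=[O:3])c1`

Six atoms make up the ring in which the bonds change: B8, C1, C6, C9, C4 and O3. The reaction as drawn is `C1CO[B:8]([CH2:1][C:6]#[CH:9])O1.c1csc([CH:4]=[O:3])c1>>c1csc([C@@H:4]([CH:9]=[C:6]=[CH2:1])[O:3][B:8]2OCCO2)c1`. The step drawn here, read from left to right, is a propargylboration of an aldehyde, in which the far end of the triple bond takes the carbonyl carbon over a ring of six.

In `[CH:9]#[C:6][CH2:1][B:8]1OCCO1` the boron atom B8 carries two ring oxygens and the methylene carbon C1. C1 is joined to C6, and C6 is triple-bonded to the terminal carbon C9. In `[O:3]=[CH:4]c1cccs1` the carbonyl carbon C4 is double-bonded to O3 and stands on the sulfur ring. On the right of the arrow, C4 bears C9, O3 is bound to B8, and C9, C6 and C1 are linked by two double bonds. The sulfur ring keeps all its bonds in the drawing, and so does the ring that holds B8 and its two oxygens.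

Two bonds form, C9-C4 and B8-O3, and one breaks, C1-B8. As drawn, O3-C4 drops to a single bond, C6-C1 rises to a double bond and C9-C6 drops to a double bond. The two molecules meet at two places in the ring: O3 with B8, and C4 with C9. Three things are open: how the changes in these bonds are spaced along the path, where the transition state stands, and how high it is.

The level is B3LYP-D3(BJ)/def2-SVP in the gas phase, the energies are given in electronic energy and a barrier is counted from the complex of the two partners, unless something else is named. The bond orders are of Wiberg's kind, in the IAO basis and the charges are IAO charges.

Take the pair B8 and O3 and the pair C9 and C4: 26% into the stretch of the path in which the bonds change, the electronic energy at B3LYP-D3(BJ)/def2-SVP in the gas phase stands at 8.3 kcal/mol above the complex of the two partners; C9-C4 is 2.96 Å long (bond order 0.03), B8-O3 is 1.77 Å long (0.45), C1-B8 is 1.62 Å long (0.86).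

Do the bonds at B8 change together or one after the other? Along the path C1-B8 lags behind B8-O3. In terms of the stretch, B8-O3 has made half of its change by 42% of the stretch of the path in which the bonds change, and C1-B8 has made half of its change by 71% of that stretch. For the new bond at C4, C9-C4 has made half of its change by 68% of that stretch. Along the path the bonds change in one stage.

Where does the transition state lie? The transition state comes at 63% of the stretch of the path in which the bonds change. The three forming and breaking bonds have made 46% of their change in bond order at the transition state, on average: by that measure (under 40% early, over 60% late) it is central; where it lies on the way, in per cent of the stretch, is another measure.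

How high is the barrier that this ring of atoms has to pass? The climb comes out as a 16.0 kcal/mol barrier at B3LYP-D3(BJ)/def2-SVP in the gas phase, in electronic energy, above the complex of the two partners. Beside it stands a 20.0 kcal/mol barrier at ωB97M-V/def2-TZVP//B3LYP-D3(BJ)/def2-SVP in the gas phase, in electronic energy, above the complex of the two partners.

Look again at C9-C4 and B8-O3, now with C1-B8 beside them: 63% into the stretch of the path in which the bonds change, the electronic energy at B3LYP-D3(BJ)/def2-SVP in the gas phase stands at 16.0 kcal/mol above the complex of the two partners; C9-C4 is 2.12 Å long (bond order 0.35), B8-O3 is 1.51 Å long (0.77), C1-B8 is 1.78 Å long (0.61). From the point at 63% of that stretch the energy has 44.9 kcal/mol yet to fall to the minimum at the product end of the path. The calculation gives a -28.9 kcal/mol reaction energy at B3LYP-D3(BJ)/def2-SVP in the gas phase, in electronic energy, between the minima at the two ends of the path.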